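`CS[C:9](=[S:2])[O:6][CH2:1][CH2:3]c1ncco1`

Notes for later: one saddle point, several barrier numbers.

On the left, C3 carries the oxazole ring and H3 and is bonded to the methylene carbon C1. C1 sits on O6, and O6 on C9. C9 also bears the methylthio group and the doubly bonded sulfur S2. The step as drawn: `CS[C:9](=[S:2])[O:6][CH2:1][CH2:3]c1ncco1>>CS[C:9]([SH:2])=[O:6].c1coc([CH:3]=[CH2:1])n1`. The step drawn here, read from left to right, is a Chugaev elimination.

H3-S2 forms, while H3-C3 and C1-O6 break. C3-C1 rises to a double bond and O6-C9 rises to a double bond, while C9-S2 drops to a single bond. At the transition state the reacting atoms form a ring of six atoms: S2, C9, O6, C1, C3 and H3.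

From these structures one would expect that ring to close easily. The soft sulfur S2 should be a ready acceptor for H3. The forecaster expected the new carbon-oxygen double bond to drive the step. The forecaster reasoned that the oxazole ring should conjugate with the forming carbon-carbon double bond and that this should lower the barrier. The forecaster judged that the conjugated alkene should tip the balance of bonds lost and gained toward release of energy.

Now the height of the climb, and one convention first: what follows is electronic energy at ωB97M-V/def2-TZVP on geometries from B3LYP-D3(BJ)/def2-SVP in the gas phase wherever nothing else is named, with each barrier counted from the reactant at its lowest located minimum. For the saddle point the calculation gives a 44.3 kcal/mol barrier in electronic energy above the reactant at its lowest located minimum at ωB97M-V/def2-TZVP//B3LYP-D3(BJ)/def2-SVP in the gas phase. The blind forecast of 32.0 kcal/mol for the barrier in electronic energy above the reactant at its lowest located minimum at ωB97M-V/def2-TZVP//B3LYP-D3(BJ)/def2-SVP in the gas phase came out 12.3 kcal/mol too low.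

The path has a starting point of its own. Counted from there, the same saddle point carries a 45.0 kcal/mol barrier in electronic energy above the minimum at the reactant end of the path at ωB97M-V/def2-TZVP//B3LYP-D3(BJ)/def2-SVP in the gas phase.

Next comes the level of theory, with the structures left untouched. With the saddle point and the minima on both sides kept as optimised at B3LYP-D3(BJ)/def2-SVP, the barrier in electronic energy above the reactant at its lowest located minimum in the gas phase comes to 39.5 kcal/mol at B3LYP-D3(BJ)/def2-SVP, 49.0 kcal/mol at M06-2X/6-31G(d), 45.8 kcal/mol at M06-2X/def2-TZVP, 39.0 kcal/mol at PBE0-D3(BJ)/def2-TZVP and 44.3 kcal/mol at ωB97M-V/def2-TZVP. The shifts are worth writing down one at a time. The first pair: set against B3LYP-D3(BJ)/def2-SVP, M06-2X/6-31G(d)//B3LYP-D3(BJ)/def2-SVP raises the barrier, counted from the reactant at its lowest located minimum, by 9.5 kcal/mol, both in electronic energy in the gas phase. The second pair: set against B3LYP-D3(BJ)/def2-SVP, M06-2X/def2-TZVP//B3LYP-D3(BJ)/def2-SVP raises the barrier, counted from the reactant at its lowest located minimum, by 6.3 kcal/mol, both in electronic energy in the gas phase. And the third: set against B3LYP-D3(BJ)/def2-SVP, PBE0-D3(BJ)/def2-TZVP//B3LYP-D3(BJ)/def2-SVP moves the barrier, counted from the reactant at its lowest located minimum, by 0.5 kcal/mol, which counts as about the same, both in electronic energy in the gas phase.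

Where does the step lead? It ends on a reaction energy of 8.6 kcal/mol in electronic energy between the minima at the two ends of the path at ωB97M-V/def2-TZVP//B3LYP-D3(BJ)/def2-SVP in the gas phase. Beside it stands a reaction energy of 6.6 kcal/mol in electronic energy between the minima at the two ends of the path at B3LYP-D3(BJ)/def2-SVP in the gas phase. Then comes a reaction energy of 11.0 kcal/mol in electronic energy between the separate, relaxed molecules of the two sides at ωB97M-V/def2-TZVP//B3LYP-D3(BJ)/def2-SVP in the gas phase. On the energy of the whole step, the blind forecast of -3.0 kcal/mol for the reaction energy in electronic energy between the separate, relaxed molecules of the two sides at ωB97M-V/def2-TZVP//B3LYP-D3(BJ)/def2-SVP in the gas phase came out 14.0 kcal/mol too low.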